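`C/[N+:2]([CH2-:9])=[CH:3]\c1ccc(F)cc1.C[C:5]#[CH:4]`

Five atoms make up the ring in which the bonds change: C3, N2, C9, C5 and C4. Here is the reaction as drawn: `C/[N+:2]([CH2-:9])=[CH:3]\c1ccc(F)cc1.C[C:5]#[CH:4]>>C[N:2]1[CH2:9][C:5](C)=[CH:4][C@H:3]1c1ccc(F)cc1`. As drawn, from left to right, this step is a 1,3-dipolar cycloaddition of an azomethine ylide to an alkyne.

Start with the left-hand partner, `[CH2-:9]/[N+:2](C)=[CH:3]/c1ccc(F)cc1`. N2 carries a methyl group and a formal positive charge. It is double-bonded to C3, which bears the fluorophenyl ring and one hydrogen, and single-bonded to C9, a methylene end with a formal negative charge. The other partner, `[CH:4]#[C:5]C`, is propyne: C4 is the terminal carbon with its one hydrogen, C5 carries the methyl group, and a triple bond joins the two.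

C3 and C9 are the two ends of the three-atom unit around N2, and C4 and C5 are the two ends of the triple bond, so the drawing pairs C3 with C4 and C9 with C5, and a ring closes. Two bonds form: C3-C4 and C9-C5. C3-N2 drops to a single bond. C4-C5 is drawn triple on the left and double on the right. The right-hand side, `CC1=C[C@@H](c2ccc(F)cc2)N(C)C1`, has a five-membered ring with one nitrogen and four carbons in it, and no formal charge remains in the drawing. The fluorophenyl ring and both methyl groups stay outside the ring of reacting atoms.

Now for the numbers. What follows is electronic energy at B3LYP-D3(BJ)/def2-SVP in the gas phase, with each barrier counted from the complex of the two partners, wherever nothing else is named. By bond order is meant the Wiberg bond order in the IAO basis, by charge the IAO charge.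

Where on the path does the transition state sit? The transition state is reached at 27% of the stretch of the path in which the bonds change. The pairs to check there are C3 with C4 and C9 with C5, and once 27% of the stretch of the path in which the bonds change lies behind, the electronic energy at B3LYP-D3(BJ)/def2-SVP in the gas phase has come to 5.1 kcal/mol above the complex of the two partners; C3-C4 measures 2.45 Å (bond order 0.21), C9-C5 measures 2.45 Å (0.22).

How far have the two forming bonds come at that point, in bond order? The two forming bonds have made 21% of their change in bond order at the transition state, on average: by that measure (under 40% early, over 60% late) it is early; where it lies on the way, in per cent of the stretch, is another measure.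

How high is the climb to the transition state? The calculation gives a barrier of 5.1 kcal/mol at B3LYP-D3(BJ)/def2-SVP in the gas phase, in electronic energy, above the complex of the two partners. Beside it stands a barrier of 5.3 kcal/mol at ωB97M-V/def2-TZVP//B3LYP-D3(BJ)/def2-SVP in the gas phase, in electronic energy, above the complex of the two partners. The path runs in one stage.

Now look again at the same pairs, C3 with C4 and C9 with C5: once 76% of the stretch of the path in which the bonds change lies behind, the electronic energy at B3LYP-D3(BJ)/def2-SVP in the gas phase has come to 33.1 kcal/mol below the complex of the two partners; C3-C4 measures 1.92 Å (bond order 0.79), C9-C5 measures 1.79 Å (0.85). At 76% of that stretch the path is not yet at its end: the energy there lies 42.8 kcal/mol above the minimum at the product end of the path. The step comes out with a -75.9 kcal/mol reaction energy at B3LYP-D3(BJ)/def2-SVP in the gas phase, in electronic energy, between the minima at the two ends of the path.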